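Study note on one carbene step, starting with the groups at the reacting atoms, read straight off the drawing: `[F:8][C:5][F:9].CC(C)(c1ccccc1F)[C:7]#[CH:6]>>CC(C)(c1ccccc1F)[C:7]1=[CH:6][C@@:5]1([F:8])[F:9]`. As drawn, from left to right, this step is an addition of a singlet carbene to an alkyne (a cyclopropene forms).

One molecule is difluorocarbene, `[F:8][C:5][F:9]`. C5 carries F8 and F9 and nothing else: two fluorines on one carbon, two bonds to that carbon as drawn, and no hydrogen. The other molecule is the terminal alkyne `CC(C)(c1ccccc1F)[C:7]#[CH:6]`, with its triple bond between C6 and C7. C6 is the terminal carbon and bears one hydrogen. C7 bears a carbon substituent, and that carbon has no hydrogen of its own: it holds two methyl groups and a benzene ring besides C7. The ring has one fluorine, on the ring carbon next to the point of attachment. That ring fluorine and the methyl groups carry no labels and stand outside the bonds that change. Neither molecule has a formal charge as drawn. The two alkyne carbons differ in what they bear: a hydrogen on C6, a carbon substituent on C7.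

Now the bonds. C5-C6 forms, and C5-C7 forms, so the one carbene carbon gets joined to both ends of the triple bond. C6 and C7 remain bonded to each other: triple in the alkyne, double in the product. Nothing breaks on the drawing. What is new in `CC(C)([C:7]1=[CH:6][C:5]1([F:8])[F:9])c1ccccc1F` is a three-membered ring with a double bond in it. C5 is the saturated ring carbon, now with four bonds, two of them to its fluorines.

Counted from the separated molecules; in this class two molecules meet at the saddle point; all at B3LYP-D3(BJ)/def2-SVP, geometries and harmonic frequencies too, as ideal gases at 298.15 K and 1 atm each. From electronic to Gibbs free energy a barrier adds three changes: zero-point energy, thermal enthalpy, and entropy times minus the temperature. 5.1 kcal/mol in electronic energy, 17.0 kcal/mol in free energy: a correction of +11.9 kcal/mol. By itself the entropy term is +11.6 kcal/mol: two molecules that moved freely are one unit at the saddle point, and that motion is now vibration. 35 reactions counted for the class: a median correction of +11.8 kcal/mol, four in five between +10.7 kcal/mol and +12.3 kcal/mol; here it lies inside that range. Among these reactions a correction of +11.8 kcal/mol brought the electronic barrier to the one in free energy, within a margin of 1.1 kcal/mol, in at least four cases in five. 5.1 kcal/mol plus 11.8 kcal/mol makes 16.9 kcal/mol; computed: 17.0 kcal/mol; the gap, 0.1 kcal/mol, lies inside the margin.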